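Groups first. In `C[c:1]1[n:8][n:6](-c2cccnc2)[c:4](=O)[o:2]1` the ring carbon C1 carries a methyl group, and N6 carries a pyridine ring, bonded through a ring carbon with one further carbon between it and the pyridine nitrogen. C4 carries an exocyclic carbonyl oxygen, while N8 and O2 carry nothing beyond their ring bonds. As drawn, the step is `C[c:1]1[n:8][n:6](-c2cccnc2)[c:4](=O)[o:2]1>>C[C:1]#[N+:8][N-:6]c1cccnc1.O=[C:4]=[O:2]`. The step drawn here, read from left to right, is a loss of carbon dioxide from a 1,3,4-oxadiazol-2(3H)-one to a nitrile imine.

The reactant is one neutral molecule, and its five-membered ring runs C1, N8, N6, C4, O2 and back to C1. N8 and N6 are neighbours, and O2 bridges the two ring carbons. In the Kekulé drawing, C1 has a double bond to N8 and a single bond to O2, next to its methyl group. C4 is bonded to three heteroatoms: N6, O2 and the carbonyl oxygen.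

Two ring bonds break, C1-O2 and N6-C4. They share no atom, so the ring comes apart into a three-atom piece, C1, N8 and N6, and a two-atom piece, C4 and O2, which also keeps the carbonyl oxygen. No bond forms between atoms that were unbonded in the reactant. In the small piece, C4-O2 rises to a double bond, so C4 now has a double bond to each of its two oxygens. The larger piece is an open chain in which C1-N8 is a triple bond. N8 now bears a formal positive charge and N6 a formal negative charge, and the chain as a whole is neutral. The pyridine ring stays on N6 and the methyl group on C1.

Counted from the reactant at its lowest located minimum: electronic energies, gas phase, geometries from B3LYP-D3(BJ)/def2-SVP throughout. This step's barrier is 53.1 kcal/mol at B3LYP-D3(BJ)/def2-SVP and 50.7 kcal/mol at B3LYP-D3(BJ)/def2-TZVP: it moves by -2.4 kcal/mol. The class's own record, 82 steps computed alike: a median move of -2.7 kcal/mol, eight of ten from -3.3 kcal/mol to -2.5 kcal/mol: this step lies over the upper end of that span. For a next step of this class computed alike: add the class's median to the barrier at B3LYP-D3(BJ)/def2-SVP and allow for 0.6 kcal/mol: in eight of ten or more of these steps the sum lay that near the barrier at B3LYP-D3(BJ)/def2-TZVP. On this step itself 53.1 kcal/mol with the median added gives 50.4 kcal/mol, 0.3 kcal/mol from the 50.7 kcal/mol at B3LYP-D3(BJ)/def2-TZVP: within that allowance; that allowance is the span's longer side: a step can lie beyond the nearer end of the span and within the allowance; without the median added the miss is 2.4 kcal/mol; this step is one of the 82 steps counted.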